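The bonds to be made and broken stand in the drawn reaction, `O=[N+]([O-])c1cc[c:2]([O:7]/[CH:8]=[N:9]/c2ccccc2)cc1>>O=[N+]([O-])c1cc[c:2]([N:9](c2ccccc2)[CH:8]=[O:7])cc1`: C2-N9 forms and C2-O7 breaks. C2 is the carbon of the nitro-substituted benzene ring that carries the oxygen O7 on the left of the arrow and the nitrogen N9 on the right. The nitro group stands para to C2 on that ring, and none of its bonds changes. In the reactant `O=[N+]([O-])c1cc[c:2]([O:7]/[CH:8]=[N:9]/c2ccccc2)cc1`, O7 links this ring to C8, a carbon that carries one hydrogen and a double bond to N9, and N9 carries the phenyl ring. The atoms C2, O7, C8 and N9 form a chain as drawn, with O7 and C8 between C2 and N9, so the new bond joins the two ends of that chain. C2 therefore exchanges its partner, while the ring that holds it stays intact. The other two changes lie inside the chain: O7-C8 rises to a double bond and C8-N9 drops to a single bond, so the double bond at C8 passes from the nitrogen side to the oxygen side. In the product `[O:7]=[CH:8][N:9](c1ccccc1)[c:2]1ccc([N+](=O)[O-])cc1`, N9 carries three groups: the nitro-substituted ring through C2, the phenyl ring, and C8, now a formyl carbon with its double bond to O7. The hydrogen on C8 stays in place, and the phenyl ring stays on N9. No atom enters or leaves, so the step is an isomerisation in which the nitro-substituted ring travels from O7 to N9. How high does the saddle point between these two structures lie? Each number in a solvent rests on single points at the gas-phase geometries, in electronic energy at B3LYP-D3(BJ)/def2-SVP, and is set against the gas phase; the barrier is counted from the minimum at the reactant end of the path; up to 0.5 kcal/mol counts as about the same. The calculation finds a barrier of 40.7 kcal/mol in the gas phase. The conductor-like model lowers the barrier by 4.7 kcal/mol in acetonitrile and lowers it by 2.4 kcal/mol in toluene. SMD lowers the barrier by 4.9 kcal/mol in acetonitrile and lowers it by 2.3 kcal/mol in toluene. Which of the two continuum models is used, the conductor-like one or SMD, moves the barrier by no more than 0.5 kcal/mol for either solvent. By charge is meant the IAO charge. The labelled atoms are C2, the ring carbon para to the nitro group, the oxygen O7, the carbon C8 and the nitrogen N9; at them C2-N9 forms, C2-O7 breaks, O7-C8 rises to a double bond and C8-N9 drops to a single bond. The labelled atoms bear about as much charge, whatever its sign, at the transition state as at the reactant end of the path. Of every 100 steps computed alike whose labelled atoms bear about as much charge, signs aside, at the transition state, acetonitrile in the conductor-like model lowers the barrier in 46, leaves it about the same in 36 and raises it in 18: this step is one of the 46 with the lower barrier; in SMD acetonitrile lowers this step's barrier.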